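`C[C@:8]1(F)[CH:7]=[CH:6][O:1]1>>C/[C:8](F)=[CH:7]\[CH:6]=[O:1]`

`CC(C)(C)[C@:8]1(C)[CH:7]=[CH:6][O:1]1>>CC(C)(C)/[C:8](C)=[CH:7]/[CH:6]=[O:1]`

Read from left to right, both reactions drawn here are of one class: each is a four-electron ring opening of a 2H-oxete.

The single change between the two structures stands on C8: the fluoro member carries a fluorine atom there, the tert-butyl member a tert-butyl group. Each molecule is a four-membered ring of O1, C6, C7 and C8, with a double bond between C6 and C7 and a methyl group as the second substituent on C8. In both reactions O1-C8 breaks and the ring opens. No bond forms. O1-C6 rises to a double bond, C7-C8 rises to a double bond, and C6-C7 drops to a single bond. The varied group sits directly on an atom that loses a bond, at one end of the bond that breaks. Each product is an open-chain unsaturated aldehyde: C6 is the aldehyde carbon, O1 its oxygen, and C8 bears the methyl group and the varied group at the end of the chain.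

The barriers are told in electronic energy, in the gas phase; the energies at both levels rest on the geometries optimised at B3LYP-D3(BJ)/def2-SVP; either member's barrier starts from the reactant at its lowest located minimum; no lower barrier is named where the two lie within 1.0 kcal/mol.

At B3LYP-D3(BJ)/def2-SVP one finds a barrier of 19.7 kcal/mol for the fluoro member and of 23.9 kcal/mol for the tert-butyl member, a gap of 4.2 kcal/mol with the fluoro member as the lower.

At B3LYP-D3(BJ)/def2-TZVP the calculation gives 17.9 kcal/mol for the fluoro member and 21.4 kcal/mol for the tert-butyl member; between the two lies a gap of 3.5 kcal/mol, the fluoro member being the lower.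

The change from B3LYP-D3(BJ)/def2-SVP to B3LYP-D3(BJ)/def2-TZVP moves the fluoro member's barrier by -1.8 kcal/mol and the tert-butyl member's by -2.5 kcal/mol: the gap (the tert-butyl member's barrier less the fluoro member's) goes from +4.2 kcal/mol to +3.5 kcal/mol and so moves by 0.7 kcal/mol.

For the 368 pairs counted in this class, which 264 reactions make up, by size, the median move is 1.8 kcal/mol for a barrier and 0.3 kcal/mol for a gap, and eight gaps of ten move by 0.6 kcal/mol or less; the order that is called at B3LYP-D3(BJ)/def2-SVP, in 296 pairs, stands at B3LYP-D3(BJ)/def2-TZVP in 291, is turned round in none and is too close to call in 5; this pair is one of those counted.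

With a further pair of the class in view, the estimate of the gap at B3LYP-D3(BJ)/def2-TZVP is the gap at B3LYP-D3(BJ)/def2-SVP, to within 0.6 kcal/mol in eight cases of ten; a barrier by itself moves by 1.8 kcal/mol in the median, at least twice as far as a gap (0.3 kcal/mol); the 0.6 kcal/mol comes from the spread of the gaps' moves and holds nothing of the error of either level.

With 0.7 kcal/mol, the move of this pair's gap lies beyond the 0.6 kcal/mol that eight of ten keep; the fluoro member has the lower barrier at B3LYP-D3(BJ)/def2-SVP and at B3LYP-D3(BJ)/def2-TZVP alike: the order holds.

How often such an estimate holds was counted on some computed cases of the class; for further cases it may hold less often.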